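The question: given the reaction `Fc1ccc([C:7]#[N+:2][CH-:1]/[CH:10]=[CH:8]\[CH3:5])cc1>>Fc1ccc(/[CH:7]=[N:2]/[CH:1]=[CH:10]\[CH:8]=[CH2:5])cc1`, follow the hydrogen H5 along the path from the reactant end to the product end, and state where the transition state lies and how high the barrier is.

One bond has to form, H5-C7, and one has to break, H5-C5. As drawn, from left to right, this step is a [1,6] shift of hydrogen from a methyl group, cis to the dipole on the far carbon of the vinyl group, to the nitrile carbon of a C-vinyl nitrile ylide, giving a 2-azatriene.

Read along the chain of the reactant. C5 is the methyl carbon and carries H5. C5 is joined to C8, and C8 is double-bonded to C10. C10 is joined to C1, which bears the formal negative charge. C1 is joined to N2, which bears the formal positive charge, and N2 is triple-bonded to C7. C7 carries the para-fluorophenyl ring. H5 has to travel from one end of this chain to the other, from C5 to C7.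

The drawn product carries no formal charges, and its C7 holds both the former H5 and the ring. Along the chain, C5-C8 rises to a double bond, C8-C10 drops to a single bond, C10-C1 rises to a double bond, and N2-C7 drops to a double bond.

What is open is how high the path climbs and where along it the transition state stands. Unless something else is named, barriers are counted from the minimum at the reactant end of the path and given in electronic energy, in the gas phase, at B3LYP-D3(BJ)/def2-SVP. For the changing bonds, by bond order is meant the Wiberg bond order in the IAO basis, by charge the IAO charge.

Look at H5 between C5 and C7: 26% into the stretch of the path in which the bonds change, the electronic energy at B3LYP-D3(BJ)/def2-SVP in the gas phase stands at 5.8 kcal/mol above the minimum at the reactant end of the path; H5-C7 is 1.93 Å long (bond order 0.08), H5-C5 is 1.12 Å long (0.86).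

Where does the transition state lie? The transition state is reached at 62% of the stretch of the path in which the bonds change. The two forming and breaking bonds have made 42% of their change in bond order at the transition state, on average: by that measure (under 40% early, over 60% late) it is central; where it lies on the way, in per cent of the stretch, is another measure.

How high is the barrier for moving H5 from C5 to C7? The calculation gives a barrier that comes to 10.5 kcal/mol above the minimum at the reactant end of the path, in electronic energy at B3LYP-D3(BJ)/def2-SVP in the gas phase. Beside it stands a barrier that comes to 13.3 kcal/mol above the minimum at the reactant end of the path, in electronic energy at ωB97M-V/def2-TZVP//B3LYP-D3(BJ)/def2-SVP in the gas phase. The path runs in one stage.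

Beyond the transition state the atoms to look at are still H5, C5 and C7: 97% into the stretch of the path in which the bonds change, the electronic energy at B3LYP-D3(BJ)/def2-SVP in the gas phase stands at 6.4 kcal/mol below the minimum at the reactant end of the path; H5-C7 is 1.10 Å long (bond order 0.87), H5-C5 is 1.98 Å long (0.05).

At 97% of that stretch the path is not yet at its end: the energy there lies 13.1 kcal/mol above the minimum at the product end of the path. The whole step comes to a -19.5 kcal/mol reaction energy between the minima at the two ends of the path, in electronic energy at B3LYP-D3(BJ)/def2-SVP in the gas phase.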